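Methyl groups, a trifluoroacetyl group and a cyanomethyl group sit on or next to the reacting atoms of the step as drawn: `C/[N:5]=[N+:6](\C)[N-:8]C(=O)C(F)(F)F.C[C:2](CC#N)=[CH2:4]>>C[N:5]1[N:6](C)[N:8](C(=O)C(F)(F)F)[CH2:4][C@@:2]1(C)CC#N`. As drawn, from left to right, this step is a 1,3-dipolar cycloaddition of an azimine to an alkene.

The azimine `C/[N:5]=[N+:6](\C)[N-:8]C(=O)C(F)(F)F` is an open chain of three nitrogens. N5 carries a methyl group and is joined by a double bond to N6. N6 bears the formal positive charge and a second methyl group, and a single bond joins it to N8. N8 bears the formal negative charge and the trifluoroacetyl group, whose carbonyl carbon is bonded directly to N8 and whose other carbon holds three fluorines. The alkene `[CH2:4]=[C:2](C)CC#N` has a terminal double bond between C2 and C4. C4 is a methylene end with two hydrogens. C2 has no hydrogen: it carries a methyl group and a cyanomethyl group, a methylene linked to the cyano group. The two ends of the azimine chain differ as well, with a methyl group on N5 and an acyl group on N8.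

Two bonds form. N5-C2 joins the methylated end of the chain to the substituted alkene carbon, and N8-C4 joins the acylated end to the methylene carbon. N5-N6 drops to a single bond, and C2-C4 drops to a single bond. The product `C[N:6]1[N:8](C(=O)C(F)(F)F)[CH2:4][C@@:2](C)(CC#N)[N:5]1C` holds a new, neutral five-membered ring of N5, N6, N8, C4 and C2, with its three nitrogens in a row. C2 is now a stereocentre bearing N5, C4, the methyl group and the cyanomethyl group.

Both barriers are electronic energies in the gas phase, counted from the separated molecules, on geometries from B3LYP-D3(BJ)/def2-SVP. The transition state computed for this step is the endo one. At B3LYP-D3(BJ)/def2-SVP this step's barrier is 4.2 kcal/mol, at B3LYP-D3(BJ)/def2-TZVP 12.0 kcal/mol: a move by +7.8 kcal/mol. Its class, 162 steps computed alike, has a median of +6.4 kcal/mol for that change, with eight of ten from +4.5 kcal/mol to +7.8 kcal/mol: this step lies at the upper edge of that span. In eight of ten or more of these steps the class's median, added to the barrier at B3LYP-D3(BJ)/def2-SVP, gave the barrier at B3LYP-D3(BJ)/def2-TZVP to within 1.9 kcal/mol: on a next step of the class computed alike allow for that much. For this step too the sum came within the allowance: 10.6 kcal/mol, 1.4 kcal/mol from its barrier at B3LYP-D3(BJ)/def2-TZVP; taken as it is, the barrier at B3LYP-D3(BJ)/def2-SVP misses that at B3LYP-D3(BJ)/def2-TZVP by 7.8 kcal/mol; this step is itself among the 162 steps counted.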